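Which bonds have to be made and broken in `C[C:5](C)=[O+:4][O-:7].C1CC1C[NH2:3]>>C[C:5](C)([O:4][OH:7])[NH:3]CC1CC1`?

The step drawn here, read from left to right, is an addition of an N-H bond across a carbonyl oxide.

C5-N3 and O7-H3 are the new bonds on the product side, and N3-H3 is gone. C5-O4 drops to a single bond. H3 stands on N3 in the amine and on O7 in the product.

What does each molecule bring to these bonds? The carbonyl oxide `C[C:5](C)=[O+:4][O-:7]` is a three-atom chain of C5, O4 and O7, with two methyl groups at C5. As drawn, O4 carries the formal positive charge and O7, the end of the chain, carries the formal negative charge. The amine `[NH2:3]CC1CC1` is a primary amine: N3 carries H3, a second hydrogen and a methylene group, and that methylene group joins N3 to a cyclopropane ring.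

What stands on the product side? One molecule, `C[C:5](C)([NH:3]CC1CC1)[O:4][OH:7]`, uncharged as drawn. C5 now has four single bonds and bears both N3 and O4. O4 and O7 make up a hydroperoxide group at C5, with the former H3 on the end atom O7. N3 is now the nitrogen of a secondary amine, with one hydrogen of its own.

The two reaction energies told here are taken between the separate, relaxed molecules of the two sides, as the product side's energy less the reactant side's; geometries, harmonic frequencies and energies are all computed at B3LYP-D3(BJ)/def2-SVP in the gas phase; in this class two molecules become one; each species counts as an ideal gas at 1 atm, 298.15 K; what is called the entropy term is minus the temperature times the change of entropy: plus where entropy is lost, minus where it is gained. The correction of this step is +16.3 kcal/mol: its reaction energy is -43.3 kcal/mol in electronic energy and -27.0 kcal/mol in free energy. Two molecules end as one, so free motion has turned into vibration: the entropy term alone comes to +13.5 kcal/mol; beside the entropy term stands +2.8 kcal/mol of zero-point energy and thermal enthalpy. Class aside, over 30,148 computed steps in which two molecules become one, none larger than 28 non-hydrogen atoms, +18.1 kcal/mol is the median correction, and from +16.0 kcal/mol to +19.8 kcal/mol lie four in five; for a step whose class is not counted, that gives the rule by the count of molecules: electronic reaction energy plus 18.1 kcal/mol, margin 2.1 kcal/mol. That count is mostly of cycloadditions, though, and a whole class of any kind can lie outside its margin, often at about 15 kcal/mol. For the 41 steps counted in this class alone the correction has a median of +15.8 kcal/mol and spans +13.9 kcal/mol to +17.2 kcal/mol in four cases of five; the step told here stands inside that range. The reaction energy in free energy of a further step of this class is estimated as its electronic reaction energy plus 15.8 kcal/mol, the margin being 1.9 kcal/mol (how far that range reaches from its median: at least four in five of the counted steps stay within that margin); such a margin covers the correction alone and says nothing of how accurate either reaction energy is. On this step, by the count of molecules alone, -43.3 kcal/mol plus 18.1 kcal/mol gives -25.2 kcal/mol, which lies 1.8 kcal/mol from the computed -27.0 kcal/mol: inside the count's margin of 2.1 kcal/mol. Worked with the class's median, -43.3 kcal/mol plus 15.8 kcal/mol comes to -27.5 kcal/mol, which lies 0.5 kcal/mol from the computed -27.0 kcal/mol, inside the class's margin of 1.9 kcal/mol; of the two the class's rule lands nearer.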